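`C=[C:4](O/[C:6](C)=[CH:2]/N)[NH2:5]`

Amino groups sit on C4 and on C2 in the reaction `C=[C:4](O/[C:6](C)=[CH:2]/N)[NH2:5]>>C=[C:4]1O[C@:6]1(C)[CH:2](N)[NH2:5]`, a methyl group sits on C6, and a methylene end is doubly bonded to C4. A carbon-carbon bond forms, a carbon-nitrogen bond forms, a carbon-nitrogen bond breaks and a carbon-carbon double bond becomes a single bond: this step and the other members of its class, steps that start from one molecule, taken from two public data sets and computed anew, share this pattern of bonds. The class takes in which changing bonds share an atom and leaves out all else in a structure; in size the members go up to 10 non-hydrogen atoms.

What is the reactant? It is an open chain with one oxygen at its centre, joining C4 to C6. Each of these two carbons carries a carbon-carbon double bond: C4 to its methylene end, C6 to C2. Besides its amino group and the double bond, C2 bears one hydrogen.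

Which bonds change? C4-N5 breaks, which takes the amino nitrogen N5 off C4. N5-C2 forms, so that nitrogen ends up on the far end of the other double bond. C6-C2 drops to a single bond, and C4-C6 forms.

Which atoms make up the ring at the saddle point? C4, C6, C2 and N5 form a ring of four atoms there.

What is new in the product? A three-membered ring of C4, C6 and the oxygen has closed. C6 now bears the methyl group and C2 as well as its two ring bonds, and C2 now bears two amino groups and one hydrogen.

Geometries from B3LYP-D3(BJ)/def2-SVP; on them electronic energies in the gas phase, barriers from the minimum at the reactant end of the path. This step's barrier is 76.6 kcal/mol at B3LYP/def2-SVP and 76.5 kcal/mol at B3LYP-D3(BJ)/def2-SVP: it moves by -0.1 kcal/mol. For that change the class's median is -0.7 kcal/mol over 182 steps computed alike; eight of ten lie between -1.8 kcal/mol and +0.2 kcal/mol; this step lies inside that span. A median move of -0.7 kcal/mol is less than the scatter around it: the allowance counts for more than the median; take the barrier at B3LYP/def2-SVP of a next step computed alike and add the median of its class; the barrier at B3LYP-D3(BJ)/def2-SVP should lie within 1.1 kcal/mol of that: the sum lay that near in eight of ten or more of the steps counted. This step's own barriers, 76.6 kcal/mol at B3LYP/def2-SVP and 76.5 kcal/mol at B3LYP-D3(BJ)/def2-SVP, differ by 0.1 kcal/mol; the sum with the median, 75.9 kcal/mol, is 0.6 kcal/mol off, within the allowance; on this step the median added makes the miss larger, not smaller. This step belongs to the 182 steps counted.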